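`C[C:7]#[N+:6][CH2-:5].COC[C:1]#[CH:8]>>COC[C:1]1=[CH:8][CH2:5][N:6]=[C:7]1C`

`[CH:7]#[N+:6][CH2-:5].COC[C:1]#[CH:8]>>COC[C:1]1=[CH:8][CH2:5][N:6]=[CH:7]1`

One class holds both reactions shown: taken from left to right as drawn, either one is a 1,3-dipolar cycloaddition of a nitrile ylide to an alkyne.

The methyl member and the hydrogen member share one alkyne on the left-hand side, its triple bond between C1 and C8, and beside it each has a nitrile ylide with the chain C5, N6, C7. On the right-hand side each has a single molecule, a five-membered ring. That ring holds two bonds absent on the left: C7-C1 and C5-C8, both new. The triple bond C1-C8 is gone, and a double bond stands between those atoms. The ylide's carbon-nitrogen triple bond is gone as well, with a carbon-nitrogen double bond in its place, and the formal charges on C5 and N6 have vanished. The one changed group stands on C7: a methyl group in the methyl member, a hydrogen atom in the hydrogen member. It stays on C7 on both sides, directly on an atom whose bonds change.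

Reactants and products keep the structures optimised at B3LYP-D3(BJ)/def2-SVP, where their harmonic frequencies are computed as well; a reaction energy is, for both members, the difference between the separate, relaxed molecules of the two sides, left-hand side subtracted from right-hand side; the four reaction energies are computed at B3LYP-D3(BJ)/def2-SVP for the gas phase; a difference of 1.0 kcal/mol or less is too close to call; above that, the lower reaction energy is the more negative or less positive one; each free energy is that of ideal gases at 1 atm and 298.15 K; two molecules end as one in both reactions: translation and rotation are given up for vibration, a loss of entropy that the free energy counts and the electronic energy does not. Taken in electronic energy, the reaction energy is -95.8 kcal/mol in the methyl member's case and -93.7 kcal/mol in the hydrogen member's: a difference of 2.1 kcal/mol, and the methyl member lies lower. The reaction energies in free energy are -76.4 kcal/mol (the methyl member) and -75.0 kcal/mol (the hydrogen member); the difference comes to 1.4 kcal/mol, and the lower value belongs to the methyl member. On paper, the hydrogen member's reaction forwards and the methyl member's backwards add up to an exchange, whose energy is the hydrogen member's reaction energy less the methyl member's. Between electronic energy and free energy the shifts in reaction energy are +19.4 kcal/mol for the methyl member, +18.7 kcal/mol for the hydrogen member; the difference between the two changes by 0.7 kcal/mol, from +2.1 kcal/mol to +1.4 kcal/mol. Within the class (330 counted pairs from 305 reactions), signs aside, the median is 19.2 kcal/mol for a reaction energy's shift and 0.4 kcal/mol for a difference's change, and 0.8 kcal/mol bounds the change in eight pairs out of ten; ranking is possible in electronic energy for 193 pairs: in free energy the ranking comes out the same in 169, opposite in none, too close to call in 24; the pairs counted for the class include this pair. For one more pair from the class, the difference in free energy can be put equal to the one in electronic energy, a rule that is off by 0.8 kcal/mol or less eight times out of ten; the ranking is kept in 169 of 193 ranked pairs; one reaction energy alone shifts by 19.2 kcal/mol in the median, at least double the 0.4 kcal/mol of a difference; the counts compare one setting with the other and give no verdict on the harmonic treatment. For this pair the rule is off by 0.7 kcal/mol, a miss within the 0.8 kcal/mol that covers eight pairs in ten; in electronic energy as in free energy, the lower reaction energy belongs to the methyl member.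

How often such an estimate holds was counted on some computed cases of the class; for further cases it may hold less often.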